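Here is the step on the board: `[O:7]([C:5](C)(C)[CH:1]=[CH2:9])[c:4]1[cH:8][c:3](/C=C2\OC(c3c2cc(c(c3)OC)OC)=O)ccc1N1CCCCC1>>[O:7]=[C:4]1[C@H:8]([C:3](=CC=C1N1CCCCC1)/C=C1/c2c(cc(c(c2)OC)OC)C(=O)O1)[CH2:9][CH:1]=[C:5](C)C`. C9-C8 has to form and C5-O7 has to break. This is the Claisen rearrangement of an allyl aryl ether. Now read the atoms around those two bonds. C5 carries two methyl groups and is joined to C1, and C1 is doubly bonded to the methylene end C9. C8 is a ring carbon with one hydrogen. It lies between C4, which holds the ether oxygen O7, and C3, which holds the side chain with the lactone. The other ring neighbour of C4 carries the piperidine nitrogen.

What else must change? Compare the two sides. O7-C4 becomes a double bond, C1-C5 turns into a double bond, and C9-C1 becomes a single bond. C4-C8 and C8-C3 each drop to a single bond, and in the product C8 holds both its hydrogen and C9.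

So what does the saddle point look like? How long are the two bonds there? In the reactant the computed structure shows C5-O7 at 1.46 Å in the path's first minimum. The saddle point has C9-C8 of length 2.14 Å and C5-O7 at 2.10 Å at the saddle point. In the product the calculation gives C9-C8 of length 1.57 Å at the end of the path.

How far has each bond changed at the saddle point? A word on the measure: Wiberg bond orders stem from GFN2-xTB. The transition state shows a bond order of 0.36 for C9-C8 in the transition structure and a bond order of 0.27 for C5-O7. On the ring side, the same structure has a bond order of 1.44 for O7-C4, a bond order of 1.22 for C4-C8 and a bond order of 1.20 for C8-C3. On the allyl side, it has a bond order of 1.42 for C1-C5 and a bond order of 1.47 for C9-C1.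

How high is the saddle point, then? A neural network potential named OrbMol v2 produced structures and energies. For the energies, counting starts at the minimum at the start of the path, in gas-phase electronic energy, save where noted. The calculation gives the step a barrier that comes to 31.7 kcal/mol. And where does the step finish? The computed product side comes with a reaction energy of 5.7 kcal/mol between the path's two minima. A single starting conformer underlies the barrier. The potential imitates ωB97M-V with def2-TZVPD. A correction fitted to DFT on like steps lowered the energy of the saddle point by three tenths of a kcal/mol.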